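Bonds to make and break in this step, read off the drawn reaction: `N=[C:5](N)[NH2:7].[H]/[N:3]=[CH:9]/C(N)=O>>[H]/N=[C:5](/N)[NH:3][CH:9](C(N)=O)[NH2:7]`.

The steps of its class are taken from two public data sets and computed anew: those in which the same pattern of bonds between the same elements forms, breaks and changes in order.

Two molecules go in. One is guanidine, `N=[C:5](N)[NH2:7]`. Its central carbon is C5, which has a double bond to an unlabelled imino nitrogen and single bonds to two amino nitrogens; N7 is one of those two. The other is an imine, `[H]/[N:3]=[CH:9]/C(N)=O`. N3 bears one hydrogen and has a double bond to C9, and C9 bears one hydrogen and a carboxamide group.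

Reading across the arrow, C9-N7 forms and N3-C5 forms. C5-N7 breaks. C9-N3 drops to a single bond. All four changes lie among the atoms C5, N7, C9 and N3, and at the transition state these reacting atoms form a ring of four atoms.

N3 keeps its one hydrogen, N7 its two and C9 its one, so no hydrogen changes atom in this step. The double bond from C5 to the imino nitrogen stands on both sides as drawn, and the carboxamide group is the same on both sides. Both molecules are drawn neutral, and so is the product.

The two molecules become one, `[H]/N=[C:5](/N)[NH:3][CH:9]([NH2:7])C(N)=O`, with nothing split off. Its new links are N3-C5 and C9-N7. C9 now bears N7 as an amino group, N3, the carboxamide group and its hydrogen. C5 bears N3 in the place that N7 held, beside the imino nitrogen and the other amino nitrogen, and N3 joins the two carbons.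

The geometries come from B3LYP-D3(BJ)/def2-SVP; the barriers, electronic energies in the gas phase, count from the separated molecules. 47.1 kcal/mol at B3LYP/def2-SVP, 40.2 kcal/mol at B3LYP-D3(BJ)/def2-SVP: this step's barrier moves by -6.9 kcal/mol between the two. For that change the class's median is -6.7 kcal/mol over 106 steps computed alike; eight of ten lie between -8.1 kcal/mol and -5.1 kcal/mol; this step lies inside that span. Add the class's median to a barrier at B3LYP/def2-SVP: in eight of ten or more of these steps the sum lay within 1.6 kcal/mol of the barrier at B3LYP-D3(BJ)/def2-SVP; on a next step of the class allow for as much. For this step too the sum came within the allowance: 40.4 kcal/mol, 0.2 kcal/mol from its barrier at B3LYP-D3(BJ)/def2-SVP; with nothing added the two barriers lie 6.9 kcal/mol apart; this step is itself among the 106 steps counted.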